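The phenoxy member: `C[C:6]1=[C:9](Oc2ccccc2)[CH2:3]O[CH2:7]1>>C[c:6]1[c:9](Oc2ccccc2)[cH:3]o[cH:7]1.[H][H]`
The tert-butyl member: `CC(C)(C)[C:9]1=[C:6](C)[CH2:7]O[CH2:3]1>>CC(C)(C)[c:9]1[c:6](C)[cH:7]o[cH:3]1.[H][H]`

One class holds both reactions shown: taken from left to right as drawn, either one is a loss of dihydrogen from a five-membered ring (a 1,4-elimination across the ring).

One group is swapped, on C9: the phenoxy member carries an oxygen there with a phenyl ring behind it, the tert-butyl member a carbon with three methyl groups. Left-hand side, each reaction: one molecule, a five-membered ring of C3, C9, C6, C7 and the ring oxygen, with the double bond at C9-C6 and methylene carbons at C3 and C7, each flanking the ring oxygen. Right-hand side, each reaction: two molecules, a furan and dihydrogen. New on the right: the bond H3-H7, between a hydrogen from C3 and a hydrogen from C7. Gone from the left: H3-C3 and C7-H7, so C3 and C7 each keep one hydrogen. In the drawing, C3-C9 rises to a double bond, C6-C7 rises to a double bond, and C9-C6 drops to a single bond. Position of the swapped group: on both sides it is bonded directly to C9, an atom whose ring bonds change. C9 is next to C3, which gives up H3. C7, which gives up H7, lies two bonds from C9, through C6.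

What is compared throughout is the electronic reaction energy in the gas phase; the structures of reactants and products were optimised once, at B3LYP-D3(BJ)/def2-SVP, and both levels use them; one definition serves both members: right-hand side less left-hand side, taken between the separate, relaxed molecules of the two sides; which member has the lower, that is the more negative, reaction energy is said only for differences above 1.0 kcal/mol.

The reaction energies at M06-2X/def2-TZVP are 16.3 kcal/mol (the phenoxy member) and 12.6 kcal/mol (the tert-butyl member); the difference comes to 3.7 kcal/mol, and the lower value belongs to the tert-butyl member.

The phenoxy member has a reaction energy of 17.0 kcal/mol at ωB97M-V/def2-TZVP, the tert-butyl member one of 13.5 kcal/mol; the two differ by 3.5 kcal/mol, with the tert-butyl member the lower.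

On paper, the tert-butyl member's reaction forwards and the phenoxy member's backwards add up to an exchange, whose energy is the tert-butyl member's reaction energy less the phenoxy member's.

On going from M06-2X/def2-TZVP to ωB97M-V/def2-TZVP the reaction energy of the phenoxy member shifts by +0.7 kcal/mol, the one of the tert-butyl member by +0.9 kcal/mol; with its sign, the difference is -3.7 kcal/mol before and -3.5 kcal/mol after the change, 0.2 kcal/mol apart.

From 178 reactions of this class 213 pairs were formed and counted: the median sizes are 1.3 kcal/mol for the shift of a reaction energy and 0.1 kcal/mol for the change of a difference; in eight pairs out of ten the change stays at 0.2 kcal/mol or less; ranking is possible at M06-2X/def2-TZVP for 90 pairs: at ωB97M-V/def2-TZVP the ranking comes out the same in 87, opposite in none, too close to call in 3; this pair was itself counted.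

In the case of one more pair from this class, take the difference at ωB97M-V/def2-TZVP to be its value at M06-2X/def2-TZVP: within 0.2 kcal/mol of that value eight times out of ten; the lower member stays the lower in 87 of 90 pairs that can be ranked; single reaction energies are shifted at least twice as much, 1.3 kcal/mol against 0.1 kcal/mol in the median; whether either level is right in itself, these counts do not say.

For this pair the rule is off by 0.2 kcal/mol, a miss within the 0.2 kcal/mol that covers eight pairs in ten; and the tert-butyl member keeps the lower reaction energy from M06-2X/def2-TZVP to ωB97M-V/def2-TZVP.

How often such an estimate holds was counted on some computed cases of the class; for further cases it may hold less often.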